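The forecaster thought at once of a shift of a vinyl carbon from nitrogen to oxygen. The starting structure `[H]/N=C/[N+:8](C)([O-:6])[CH:7]=C` carries a formal positive charge on N8 and a formal negative charge on O6, and these two atoms are bonded to each other. N8 also bears a methyl group, the carbon of an imine unit, and the vinyl carbon C7. In `[H]/N=C/[N:8](C)[O:6][CH:7]=C` both formal charges are gone and C7 sits on O6.

What has to change? The bond N8-C7 breaks and the bond C7-O6 forms, while the nitrogen-oxygen bond stays as drawn on both sides. The three reacting atoms therefore close a ring of three at the transition state.

How high would the barrier be? The forecaster reasoned that a three-membered cyclic arrangement would demand a strong bending at the nitrogen-oxygen bond, and it expected this to cost energy. The forecaster argued that the vinyl group could take part with its pi bond, so that the climb should come out below that of a plain alkyl shift.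

Where would C7 sit at the top? The forecaster pictured the vinyl carbon roughly midway between the two heteroatoms. It expected both partial bonds to be stretched well beyond ordinary single bonds, and it expected the forming one to be the longer of the two. The forecaster judged that the carbon-oxygen bond would form over a longer reach. Its guess for the look of the transition state was central.

Now the geometry from the calculation, beginning with the forming bond. The saddle point has C7-O6 measuring 1.67 Å at the transition state, and on this length the forecast of 1.98 Å for C7-O6 was 0.31 Å too long. For reference, the calculation gives C7-O6 measuring 1.37 Å at the product end of the path.

Next comes the breaking bond. The calculation gives N8-C7 measuring 1.47 Å at the reactant end of the path, and the saddle point shows N8-C7 measuring 1.59 Å at the transition state. On this length: the forecast of 1.88 Å for N8-C7 was 0.29 Å too long.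

Is this a true saddle point for the shift? The calculation finds a single imaginary frequency of 694i cm-1. Within that mode, C7-O6 makes up 63% of the stretching of the two forming and breaking bonds in the imaginary mode, and N8-C7 makes up 37% of the stretching of the two forming and breaking bonds in the imaginary mode. As for the course of the path, the path has a single stage.

What happens to the charges drawn on the reactant? A convention is needed here: charges are IAO charges and bond orders are Wiberg bond orders in the IAO basis, at B3LYP-D3(BJ)/def2-SVP. The calculation puts -0.66 e on O6 at the reactant end of the path and -0.46 e on O6 at the transition state. For the nitrogen it gives 0.25 e on N8 at the reactant end of the path and 0.13 e on N8 at the transition state. The migrating carbon carries -0.04 e on C7 at the reactant end of the path and 0.11 e on C7 at the transition state.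

How high is the climb? One convention for the energies: unless something else is named, an energy here is an electronic energy at ωB97M-V/def2-TZVP on geometries from B3LYP-D3(BJ)/def2-SVP in the gas phase, and a barrier is counted from the minimum at the reactant end of the path. Between the two ends the calculation gives a reaction energy of -26.1 kcal/mol in electronic energy between the minima at the two ends of the path at ωB97M-V/def2-TZVP//B3LYP-D3(BJ)/def2-SVP in the gas phase. For the climb itself it gives a barrier in electronic energy above the minimum at the reactant end of the path at ωB97M-V/def2-TZVP//B3LYP-D3(BJ)/def2-SVP in the gas phase that comes to 31.1 kcal/mol. On the barrier: the blind forecast of 34.0 kcal/mol for the barrier in electronic energy above the minimum at the reactant end of the path at ωB97M-V/def2-TZVP//B3LYP-D3(BJ)/def2-SVP in the gas phase was 2.9 kcal/mol too high.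

How far have the two bonds come at the top? The calculation gives a bond order of 0.51 for C7-O6 at the transition state and a bond order of 0.65 for N8-C7. In terms of progress, C7-O6 has covered 46% of the way to its product bond order, and N8-C7 has covered 30% of the way to its product bond order. At the transition state, C7-O6 is further along than N8-C7. Averaged over both, the two forming and breaking bonds have made 38% of their change in bond order on average at the transition state. On the position of the transition state: the blind forecast that the transition state would be central does not hold: this is an early transition state.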